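`C[C:5]#[N+:2][N-:1]/[CH:7]=[N:3]/c1ccc(C(F)(F)F)cc1`

The reactant is an open chain of five heavy atoms, C5, N2, N1, C7 and N3, with a substituent at each terminus. A methyl group sits on C5, and C5 is triple-bonded to N2, which carries a formal positive charge. Next to N2 stands N1, which carries a formal negative charge and is bonded to C7. C7 bears one hydrogen and is double-bonded to N3. N3 carries a benzene ring with a trifluoromethyl group in the para position.

The reaction as drawn is `C[C:5]#[N+:2][N-:1]/[CH:7]=[N:3]/c1ccc(C(F)(F)F)cc1>>C[c:5]1[n:2][n:1][cH:7][n:3]1-c1ccc(C(F)(F)F)cc1`. The step drawn here, read from left to right, is a ring closure of an N-imidoyl nitrile imine to a 4H-1,2,4-triazole.

The bond that forms as drawn is C5-N3, between the two termini of the chain. The triazole of the product is a ring of five atoms. That product keeps the methyl group on C5, the hydrogen on C7 and the benzene ring on N3, while N1 and N2 stand next to each other in the ring and carry no substituent. The formal charges on N1 and N2 are absent from the product as drawn. In the reactant C5-N2 is drawn triple, C7-N3 double and N1-C7 single, and each of them stands in the triazole ring of the product.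

Here the level is B3LYP-D3(BJ)/def2-SVP in the gas phase, energies are told in electronic energy and a barrier is measured from the minimum at the reactant end of the path, save where something else is named. Bond orders are Wiberg bond orders in the IAO basis. The structures alone leave open how the formation of C5-N3 proceeds along the path, and the discussion here stays with what the calculation provides on that bond. The path runs in two stages through a single transition state, with no minimum between them.

Where does the transition state lie? The transition state comes at 15% of the stretch of the path in which the bonds change. How far has C5-N3 come at that place? At the transition state the forming bond stands at 12% of its change in bond order; under 40% counts as early and over 60% as late, so it is early; the per cent of the stretch measures something else, the place on the way. And how high is the barrier? The calculation gives a 6.4 kcal/mol barrier at B3LYP-D3(BJ)/def2-SVP in the gas phase, in electronic energy, above the minimum at the reactant end of the path. Beside it stands a 5.0 kcal/mol barrier at ωB97M-V/def2-TZVP//B3LYP-D3(BJ)/def2-SVP in the gas phase, in electronic energy, above the minimum at the reactant end of the path.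

For the atoms C5 and N3, the point at 25% of the stretch of the path in which the bonds change has an electronic energy at B3LYP-D3(BJ)/def2-SVP in the gas phase of 6.1 kcal/mol above the minimum at the reactant end of the path, with 2.34 Å for C5-N3 (bond order 0.26). C7 stands in both N1-C7 and C7-N3, and N2 stands in C5-N2.

At which place on the stretch does C5-N3 reach the middle of its change? C5-N3 has made half of its change by 56% of the stretch of the path in which the bonds change.

For C5 and N3 once more, the point at 99% of the stretch of the path in which the bonds change has an electronic energy at B3LYP-D3(BJ)/def2-SVP in the gas phase of 29.3 kcal/mol below the minimum at the reactant end of the path, with 1.48 Å for C5-N3 (bond order 1.10). The point at 99% of that stretch is not the path's end: its energy stands 17.4 kcal/mol above the minimum at the product end of the path. The step carries a reaction energy of -46.7 kcal/mol at B3LYP-D3(BJ)/def2-SVP in the gas phase, in electronic energy, between the minima at the two ends of the path. With the geometries unchanged, a better level, ωB97M-V/def2-TZVP, gives this step a reaction energy of -54.4 kcal/mol.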